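Start with the drawing: `COC(=O)[N:4]=[N+:7]=[N-:2].CC(=O)N(C)[CH:8]=[CH2:3]>>COC(=O)[N:4]1[N:7]=[N:2][CH2:3][C@@H:8]1N(C)C(C)=O`. On the azide, N4 carries the methyl ester group, N7 is the middle nitrogen, and N2 is the bare end of the chain. On the alkene, C8 carries the amide nitrogen, which in turn holds a methyl group and an acetyl group, while C3 is a plain methylene end. The drawing pairs the ends this way: N4, the nitrogen with the ester group, forms a new bond to C8, the carbon with the amide group, and N2 forms a new bond to C3. Two bonds form, N4-C8 and N2-C3. N4-N7 drops to a single bond, and C8-C3 drops to a single bond. The product is a five-membered ring of N4, N7, N2, C3 and C8, with the ester group on N4 and the amide group on C8. C8 now has four different neighbours: a hydrogen, the amide nitrogen, N4 and C3.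

As drawn, from left to right, this step is a 1,3-dipolar cycloaddition of an azide to an alkene.

Anyone planning this step has three questions. How high is the barrier from the two separate molecules? How much energy separates the two sides of the drawing? And how far do those numbers differ from one level of theory to the next, for this one saddle point?

The saddle point and the minima on both sides were optimised at B3LYP-D3(BJ)/def2-SVP, and every other level here is a single point on those geometries. At the saddle point the reacting atoms form a ring of five atoms.

What follows is electronic energy at B3LYP-D3(BJ)/def2-SVP in the gas phase, with each barrier counted from the separated molecules, wherever nothing else is named. The calculation gives a 13.9 kcal/mol barrier above the separated molecules, in electronic energy at B3LYP-D3(BJ)/def2-SVP in the gas phase. For the whole step it finds a reaction energy that comes to -27.2 kcal/mol between the separate, relaxed molecules of the two sides, in electronic energy at B3LYP-D3(BJ)/def2-SVP in the gas phase.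

Now change one thing at a time, starting with the basis set. The first single point swaps the basis set and yields an 18.9 kcal/mol barrier above the separated molecules, in electronic energy at B3LYP-D3(BJ)/def2-TZVP//B3LYP-D3(BJ)/def2-SVP in the gas phase. The whole step there shows a reaction energy that comes to -19.5 kcal/mol between the separate, relaxed molecules of the two sides, in electronic energy at B3LYP-D3(BJ)/def2-TZVP//B3LYP-D3(BJ)/def2-SVP in the gas phase. What is the shift against the starting level? In electronic energy in the gas phase, the change from B3LYP-D3(BJ)/def2-SVP to B3LYP-D3(BJ)/def2-TZVP//B3LYP-D3(BJ)/def2-SVP raises the barrier, counted from the separated molecules, by 5.0 kcal/mol.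

Back on the starting basis set, a different functional comes next. The single point with it yields a 15.0 kcal/mol barrier above the separated molecules, in electronic energy at PBE0-D3(BJ)/def2-SVP//B3LYP-D3(BJ)/def2-SVP in the gas phase. The whole step there shows a reaction energy that comes to -34.6 kcal/mol between the separate, relaxed molecules of the two sides, in electronic energy at PBE0-D3(BJ)/def2-SVP//B3LYP-D3(BJ)/def2-SVP in the gas phase. And the shift this time? In electronic energy in the gas phase, the change from B3LYP-D3(BJ)/def2-SVP to PBE0-D3(BJ)/def2-SVP//B3LYP-D3(BJ)/def2-SVP raises the barrier, counted from the separated molecules, by 1.1 kcal/mol.

One further functional remains, on that same basis set. Its single point yields a 19.1 kcal/mol barrier above the separated molecules, in electronic energy at ωB97X-D/def2-SVP//B3LYP-D3(BJ)/def2-SVP in the gas phase. The whole step there shows a reaction energy that comes to -34.0 kcal/mol between the separate, relaxed molecules of the two sides, in electronic energy at ωB97X-D/def2-SVP//B3LYP-D3(BJ)/def2-SVP in the gas phase. The last shift to read is this one: in electronic energy in the gas phase, the change from B3LYP-D3(BJ)/def2-SVP to ωB97X-D/def2-SVP//B3LYP-D3(BJ)/def2-SVP raises the barrier, counted from the separated molecules, by 5.2 kcal/mol. Outside that comparison, ωB97M-V/def2-TZVP, which benchmarks usually find more accurate, gives this step a barrier of 21.1 kcal/mol and a reaction energy of -29.4 kcal/mol on the same geometries.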